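The forecaster's first thought was that both breaking bonds sit on one carbon. I start there too and read the drawing: `[CH2:3]([C:4]#[CH:2])[OH:5]>>[CH-:2]=[C:4]=[CH+:3].[OH2:5]`. The alcohol is `[CH:2]#[C:4][CH2:3][OH:5]`. C3 carries H3, the hydroxyl oxygen O5 and the alkyne carbon C4. Water has to leave. O5-H3 forms. C3-H3 breaks. O5-C3 breaks. C3, H3 and O5 make a ring of three atoms at the transition state. What remains is `[CH+:3]=[C:4]=[CH-:2]`, and C3 keeps only two neighbours in it.

Now the forecast, step by step. The forecaster reasoned that two bonds on the same carbon would have to be given up for a single new bond to hydrogen. It reasoned that the fragment left behind would be a high-energy species. The forecaster thought the neighbouring triple bond would take up some of the burden of the divalent carbon, and that this should bring the barrier down somewhat. Even so, a very high barrier was expected. The forecaster argued that a climb of this kind should put the transition state late, looking like the carbon fragment with water held beside it. On the lengths, the forecaster pictured H3 bridging carbon and oxygen, so C3-H3 should already be clearly stretched. It reasoned that the carbon-oxygen bond would have to lengthen a good deal to let H3 reach oxygen, so O5-C3 was expected to be largely gone.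

I commit to that picture and turn to the calculation. Geometry comes before energy. At the start the calculation gives a C3-H3 distance of 1.11 Å at the reactant end of the path and an O5-C3 distance of 1.41 Å. Where do the three ring atoms stand at the saddle point? The calculation places O5-H3 at 1.11 Å and C3-H3 at 1.38 Å and O5-C3 at 1.95 Å at the transition state. As to the course of the path, the path has a single stage.

Lengths are one view. Bond orders are the other, and I need a convention: by bond order is meant the Wiberg bond order in the IAO basis, by charge the IAO charge, at B3LYP-D3(BJ)/def2-SVP. With it the calculation finds a bond order of 0.50 for O5-H3 at the transition state, a bond order of 0.38 for C3-H3 and a bond order of 0.57 for O5-C3. For the overall position, on average the three forming and breaking bonds stand at 64% of their change in bond order. The alkyne side also shows up, with a bond order of 1.31 for C3-C4 and a bond order of 2.62 for C4-C2. I check the charges on the moving hydrogen as well. The calculation gives a charge of 0.13 e on H3 at the reactant end of the path and then a charge of 0.32 e on H3 at the transition state.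

Now the height. One convention again: energies are given in electronic energy at ωB97M-V/def2-TZVP//B3LYP-D3(BJ)/def2-SVP in the gas phase, unless something else is named, and a barrier is counted from the minimum at the reactant end of the path. The calculation gives a 78.5 kcal/mol barrier in electronic energy above the minimum at the reactant end of the path at ωB97M-V/def2-TZVP//B3LYP-D3(BJ)/def2-SVP in the gas phase. For the step as a whole it gives a reaction energy of 72.0 kcal/mol in electronic energy between the minima at the two ends of the path at ωB97M-V/def2-TZVP//B3LYP-D3(BJ)/def2-SVP in the gas phase.

I go through the guesses one at a time. On the height: the blind forecast of 88.0 kcal/mol for the barrier in electronic energy above the minimum at the reactant end of the path at ωB97M-V/def2-TZVP//B3LYP-D3(BJ)/def2-SVP in the gas phase came out 9.5 kcal/mol too high. On where the saddle point lies: the blind forecast that the transition state would be late holds: the transition state is late. On the bond to hydrogen: the blind forecast of 1.38 Å for C3-H3 at the transition state came out exactly right, which counts as a hit. On the bond to oxygen: the forecast of 1.98 Å for O5-C3 came out 0.03 Å too long, which counts as a hit.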